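Look at the ring in `C[c:8]1[n:1][n:2](-c2ccc(C#N)cc2)[c:7](=O)[o:5]1` and start with what hangs on it as drawn. C8 carries a methyl group. N2 carries a phenyl ring, and that ring has a cyano group para to the carbon bonded to N2. C7 carries a carbonyl oxygen outside the ring. O5 is the ring oxygen, bonded to both C7 and C8. How many atoms make up this ring? Five: C8, N1, N2, C7 and O5, in that order round the ring. Here is the whole reaction as drawn: `C[c:8]1[n:1][n:2](-c2ccc(C#N)cc2)[c:7](=O)[o:5]1>>C[C:8]#[N+:1][N-:2]c1ccc(C#N)cc1.O=[C:7]=[O:5]`. As drawn, from left to right, this step is a loss of carbon dioxide from a 1,3,4-oxadiazol-2(3H)-one to a nitrile imine.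

Which bonds have to change? C8-O5 breaks and N2-C7 breaks, so the ring opens at two places. What leaves? C7 departs with its carbonyl oxygen and with O5, and C7-O5 rises to a double bond. That small molecule is `O=[C:7]=[O:5]`, in which C7 now bears two oxygens and nothing else. What stays behind? The open chain `C[C:8]#[N+:1][N-:2]c1ccc(C#N)cc1`, with C8, N1 and N2 in a row. C8 has given up O5 and now bears the methyl group and N1, and C8-N1 is drawn as a triple bond. N1 carries a formal positive charge. N2 has given up C7, keeps its phenyl ring and carries a formal negative charge. And the substituents? The methyl group and the cyano group come through the step as they went in, with none of their bonds on the list of changes.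

Both barriers are electronic energies in the gas phase, counted from the reactant at its lowest located minimum, on geometries from B3LYP-D3(BJ)/def2-SVP. Between M06-2X/def2-TZVP and ωB97M-V/def2-TZVP this step's barrier moves by +0.4 kcal/mol: from 58.5 kcal/mol to 58.9 kcal/mol. Over 54 steps of the class, computed alike, that change has a median of +0.7 kcal/mol; its middle eight tenths run from +0.5 kcal/mol to +1.4 kcal/mol: this step lies under the lower end of that span. A next step of this class computed alike: its barrier at M06-2X/def2-TZVP plus the class's median, give or take 0.7 kcal/mol, is what to expect at ωB97M-V/def2-TZVP: it held in eight of ten or more of these steps. For this step the sum is 59.2 kcal/mol and the barrier at ωB97M-V/def2-TZVP 58.9 kcal/mol: 0.3 kcal/mol apart, within the allowance; the allowance is the longer of the span's two sides, so a step beyond the span's nearer end can still lie within the allowance; without the median added the miss is 0.4 kcal/mol; this step is itself among the 54 steps counted.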